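`O=[N+]([O-])c1ccc([C:8]#[CH:5])cc1.C[S:1][OH:2]`

Question: where does H2 stand at the transition state of the step below, and how high is that transition state?

The step as drawn is `O=[N+]([O-])c1ccc([C:8]#[CH:5])cc1.C[S:1][OH:2]>>C[S@@:1](/[CH:5]=[CH:8]/c1ccc([N+](=O)[O-])cc1)=[O:2]`. As drawn, from left to right, this step is a syn addition of a sulfenic acid to an alkyne over five centres, giving the vinyl sulfoxide. Partner A is `[CH:5]#[C:8]c1ccc([N+](=O)[O-])cc1`, which bears C5 and C8, and partner B is `C[S:1][OH:2]`, which bears S1, O2 and H2.

Reading the structures comes first. In partner A, C5 is the alkyne carbon at the end of the chain and carries its own hydrogen, while C8 carries the benzene ring, with the nitro group para to the alkyne. In partner B, S1 carries a methyl group and O2, and O2 carries H2. In the product, S1 carries the methyl group, O2 and C5, and the former H2 sits on C8. Two bonds form, C5-S1 and C8-H2, and one breaks, O2-H2. C8-C5 is drawn triple on the left and double on the right, and the sulfur-oxygen link is drawn single on the left and double on the right. Questions come out of this drawing. How far has H2 travelled from O2 towards C8? Has the new bond at sulfur come further than the new bond at carbon? Which partner gives up electrons on the way?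

The optimised structure at the saddle point has a single imaginary frequency of 340i cm-1 and lengths of 1.59 Å for C8-H2 and 2.20 Å for C5-S1 and 1.09 Å for O2-H2 at the transition state. The path starts with an O2-H2 distance of 0.97 Å at the reactant end of the path and ends with a C8-H2 distance of 1.10 Å at the product end of the path and a C5-S1 distance of 1.81 Å. Of the stretching of the three forming and breaking bonds in the imaginary mode, C8-H2 makes up 65%.

Bond orders are Wiberg bond orders in the IAO basis and charges are IAO charges, at B3LYP-D3(BJ)/def2-SVP. For H2, O2-H2 has made 28% of its change in bond order at the transition state, and C8-H2 has made 26% of its change in bond order. At the transition state, O2-H2 and C8-H2 are about equally far along, and along the path O2-H2 and C8-H2 change together. Now the new bond at sulfur. C5-S1 has made 57% of its change in bond order at the transition state, and C5-S1 is further along than C8-H2 at the transition state. The three forming and breaking bonds have made 37% of their change in bond order on average at the transition state, and the transition state is early. The path has a single stage.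

Next comes the flow of charge between the two molecules. Partner B has given up 0.32 e of charge at the transition state, and partner A has taken up 0.32 e of charge at the transition state. The sulfur atom shows S1 with a charge of 0.33 e at the reactant end of the path and S1 with a charge of 0.71 e at the transition state. The alkyne carbon that takes up the hydrogen shows C8 with a charge of -0.02 e at the reactant end of the path and C8 with a charge of -0.18 e at the transition state. On the orbital side, the gap from the HOMO of partner A to the LUMO of partner B at B3LYP-D3(BJ)/def2-SVP, 7.2 eV, is larger than the gap from the HOMO of partner B to the LUMO of partner A at B3LYP-D3(BJ)/def2-SVP, 3.3 eV.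

How high is the climb? Barriers are counted from the complex of the two partners; unless something else is named they are given in electronic energy, in the gas phase, at ωB97M-V/def2-TZVP//B3LYP-D3(BJ)/def2-SVP. The calculation gives a barrier of 18.7 kcal/mol in electronic energy above the complex of the two partners at ωB97M-V/def2-TZVP//B3LYP-D3(BJ)/def2-SVP in the gas phase.

What does it cost to bend each partner into shape, and what do the bent partners give back? The 21.1 kcal/mol of electronic energy to distort partner A, the 10.7 kcal/mol of electronic energy to distort partner B and the electronic interaction energy of -23.3 kcal/mol between them add up to the barrier of 8.5 kcal/mol in electronic energy above the separated molecules at B3LYP-D3(BJ)/def2-SVP in the gas phase.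

Where does the step end? The step closes with a reaction energy of -25.6 kcal/mol in electronic energy between the minima at the two ends of the path at ωB97M-V/def2-TZVP//B3LYP-D3(BJ)/def2-SVP in the gas phase.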